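`CS[C:9](=[S:3])[O:8][C@@H:6](C(F)(F)F)[CH3:1]`

A trifluoromethyl group sits on C6, right beside the methyl carbon C1, and across O8 the carbon C9 bears a methylthio group and the thione sulfur S3. The step as drawn is `CS[C:9](=[S:3])[O:8][C@@H:6](C(F)(F)F)[CH3:1]>>CS[C:9]([SH:3])=[O:8].FC(F)(F)[CH:6]=[CH2:1]`. As drawn, from left to right, this step is a Chugaev elimination.

The left side holds one molecule, `CS[C:9](=[S:3])[O:8][C@H:6]([CH3:1])C(F)(F)F`, in which O8 links C6 to C9. The right side holds two molecules. One is `CS[C:9](=[O:8])[SH:3]`, where C9 carries O8 as a carbonyl oxygen and S3 as a thiol sulfur. The other is `[CH2:1]=[CH:6]C(F)(F)F`, an alkene with C1 as its methylene end and the trifluoromethyl group on C6. H1 passes from C1 to S3: H1-S3 forms and H1-C1 breaks. The C6-O8 bond breaks as well, and that parts the two product molecules. C1-C6 rises to a double bond, O8-C9 rises to a double bond, and C9-S3 drops to a single bond. At the transition state the reacting atoms form a ring of six atoms: S3, C9, O8, C6, C1 and H1. C6 is drawn as a stereocentre with one configuration, and in the alkene that stereocentre is gone.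

Both levels are run on one set of geometries, from B3LYP-D3(BJ)/def2-SVP; reaction energies are differences between the separate, relaxed molecules of the two sides; the energies are electronic, in the gas phase. At B3LYP-D3(BJ)/def2-SVP this step's reaction energy is 17.1 kcal/mol; at ωB97M-V/def2-TZVP it is 14.3 kcal/mol; that is a shift of -2.8 kcal/mol. Over 148 counted steps of this class, the same change of level shifts the reaction energy by -2.2 kcal/mol in the median, by -3.2 kcal/mol to -0.7 kcal/mol in eight of ten; this step, one of those counted, lies inside that span. On a further step of the class, its reaction energy at B3LYP-D3(BJ)/def2-SVP less 2.2 kcal/mol stands for the one at ωB97M-V/def2-TZVP; 1.5 kcal/mol is the margin (how far that span reaches from its median); it is the shift's spread that the margin measures: how near either level comes to the true value is another matter. For this step the rule yields 17.1 kcal/mol less 2.2 kcal/mol, that is 14.9 kcal/mol, against 14.3 kcal/mol at ωB97M-V/def2-TZVP, a gap of 0.6 kcal/mol, inside the margin.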